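`O=[N+]([O-])[C:1]1=[CH:4][C@H:3]2O[C@@H:2]1[CH:7]=[CH:6]2`

Start with the groups on the reacting atoms, and you can read them straight off the drawing: a nitro group sits on C1, one hydrogen sits on C4, and a bridging oxygen joins C2 to C3, each of which also bears one hydrogen. What about C6 and C7? Each of them bears one hydrogen as well. Here is the reaction as drawn: `O=[N+]([O-])[C:1]1=[CH:4][C@H:3]2O[C@@H:2]1[CH:7]=[CH:6]2>>O=[N+]([O-])[C:1]#[CH:4].o1[cH:3][cH:6][cH:7][cH:2]1`.

The step drawn here, read from left to right, is a retro-Diels-Alder loss of an alkyne from a 7-oxanorbornadiene to a furan.

What does the reactant look like? You have two bridgeheads, C2 and C3, and three bridges run between them: the oxygen, the pair C1 and C4, and the pair C7 and C6. Each of the two carbon pairs carries a double bond as drawn. Now count the rings. The carbons C1, C4, C3, C6, C7 and C2 lie in a six-membered ring. Two five-membered rings share the oxygen: one holds C2, C1, C4 and C3, the other holds C2, C7, C6 and C3.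

Which bonds break? There are two, C3-C4 and C2-C1, and they are the bonds that tie the nitro-bearing bridge to the bridgeheads. And in the other carbon bridge? C6-C7 drops to a single bond. C3-C6 rises to a double bond, and C7-C2 rises to a double bond.

What is new on the right? The alkyne `[CH:4]#[C:1][N+](=O)[O-]` holds C1-C4 as a triple bond, with the nitro group on C1 and a hydrogen on C4. The furan `[cH:7]1[cH:6][cH:3]o[cH:2]1` is a five-membered ring kept from the reactant, now with two double bonds, in which the oxygen stands between C2 and C3.

B3LYP-D3(BJ)/def2-SVP, gas phase, for energies, geometries and harmonic frequencies alike; in this class one molecule passes through the saddle point, and both barriers count from the reactant at its lowest located minimum. Added here is the change in zero-point energy, the energy that a molecule's vibrations keep even at absolute zero. A correction of -2.9 kcal/mol leads from 40.6 kcal/mol in electronic energy to 37.7 kcal/mol with zero-point energy. 196 reactions of the class are counted: their median correction is -2.9 kcal/mol, and four of five run from -3.4 kcal/mol to -2.3 kcal/mol. Among these reactions a correction of -2.9 kcal/mol brought the electronic barrier to the one with zero-point energy, within a margin of 0.6 kcal/mol, in at least four cases in five. For this reaction the median correction gives 37.7 kcal/mol, the computed barrier 37.7 kcal/mol: a gap of 0.0 kcal/mol, inside the margin.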